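The forecaster could see the two drawn structures, the list of bonds that change, and the method to be used; it could see no energy, no distance and no bond order. The reactant `[H]/N=[C:8]1\O[C:3](C)=[CH:9]\[C:5]1=[N:4]\[H]` is a five-membered ring made of the ring oxygen, C8, C5, C9 and C3. C8 and C5 each carry an exocyclic imine, that of C5 ending at N4, and C3 carries a methyl group. In the product `[H]/N=[C:8]1\O[C:3]1(C)[CH:9]=[C:5]=[NH:4]` the ring has three members: the oxygen, C8 and C3. On the way there C8-C5 breaks and C8-C3 forms. C3-C9 drops to a single bond and C5-C9 rises to a double bond. C8 thus leaves one end of the three-carbon unit C5, C9, C3 and arrives at the other.

The forecaster pictured a shift of carbon across an allylic fragment, with C8 partly bonded to both ends. It reasoned that such a shift should be unfavourable in its simple form and should therefore cost much energy. The forecaster argued that a delocalised five-membered ring would be traded for a three-membered ring and a cumulated chain, so that the step should be strongly uphill. The forecaster concluded that the transition state should resemble the product. The new bond to C3 was accordingly expected to be fairly short already, and the old bond to C5 was expected to be considerably stretched. The forecaster thought that the imine on C8 and the methyl group on C3 could lend some stabilisation, but it judged that neither would bring the barrier within easy reach.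

The geometry of the saddle point comes next, beginning with the new bond. The optimised structure has C8-C3 at 1.77 Å at the transition state, against C8-C3 at 1.45 Å at the product end of the path. For this distance, the blind forecast of 1.90 Å for C8-C3 at the transition state came out 0.13 Å too long, which counts as a hit. The bond that is given up starts from C8-C5 at 1.51 Å at the reactant end of the path, and the calculation finds C8-C5 at 2.08 Å at the transition state. The forecast of 2.15 Å for C8-C5 came out 0.07 Å too long, which counts as a hit.

Lengths alone do not tell how much bonding remains, and bond orders are the next thing to ask about; the bond orders are of Wiberg's kind, in the IAO basis and the charges are IAO charges, at B3LYP-D3(BJ)/def2-SVP. The saddle point shows a bond order of 0.52 for C8-C3 at the transition state and a bond order of 0.32 for C8-C5. In the chain beside them stand a bond order of 1.44 for C5-C9, a bond order of 2.02 for C5-N4 and a bond order of 1.28 for C3-C9. Counted as progress, C8-C3 has made 55% of its change in bond order, and C8-C5 has made 66% of its change in bond order. On the position of the saddle point along the path, the blind forecast that the transition state would be late holds: the saddle point is late.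

What remains is the height of the climb. A convention is needed here: unless something else is named, an energy here is an electronic energy at ωB97M-V/def2-TZVP on geometries from B3LYP-D3(BJ)/def2-SVP in the gas phase, and a barrier is counted from the minimum at the reactant end of the path. The two ends of the path are separated by a 44.0 kcal/mol reaction energy in electronic energy between the minima at the two ends of the path at ωB97M-V/def2-TZVP//B3LYP-D3(BJ)/def2-SVP in the gas phase. The saddle point itself stands at a barrier of 93.0 kcal/mol in electronic energy above the minimum at the reactant end of the path at ωB97M-V/def2-TZVP//B3LYP-D3(BJ)/def2-SVP in the gas phase. Regarding this energy, the blind forecast of 55.0 kcal/mol for the barrier in electronic energy above the minimum at the reactant end of the path at ωB97M-V/def2-TZVP//B3LYP-D3(BJ)/def2-SVP in the gas phase came out 38.0 kcal/mol too low.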